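Seeing `C/[N:3]=[N+:9](\C)[N-:2]C(=O)C(F)(F)F.C/[CH:1]=[CH:4]\C>>C[N:3]1[N:9](C)[N:2](C(=O)C(F)(F)F)[C@H:4](C)[C@@H:1]1C`, the forecaster thought that both new bonds would form in one transition state. As drawn, from left to right, this step is a 1,3-dipolar cycloaddition of an azimine to an alkene. Partner A is `C/[N:3]=[N+:9](\C)[N-:2]C(=O)C(F)(F)F`, which bears N2, N3 and N9, and partner B is `C/[CH:1]=[CH:4]\C`, which bears C1 and C4.

Reading the drawing, for my own later use: N3 and N2 are the two ends of the three-nitrogen chain, and N9 is the middle atom. N9 carries the formal plus charge, N2 carries the formal minus charge, and N3 is double-bonded to N9. N3 and N9 each bear a methyl group, while N2 bears the trifluoroacetyl group. In partner B, C1 and C4 share the double bond and each bears one methyl group, drawn cis. Two bonds form, N3-C1 and N2-C4. N3-N9 drops to a single bond, and C1-C4 drops to a single bond. The product ring has five members: N3, N9, N2, C4 and C1, with three nitrogens in a row.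

The forecaster reasoned from the substituents on each partner. The forecaster thought the trifluoroacetyl group would pull the negative charge onto oxygen. That should make N2 a poorer nucleophile. The forecaster judged N3 the more electrophilic terminus. It thought the alkene slightly electron-rich through its two methyl groups. The main interaction should then be the alkene acting as nucleophile toward N3. N3-C1 should be the more advanced of the two new bonds, and N2-C4 should lag somewhat. The forecaster thought the barrier would depend on the distortion needed to bend the dipole and pyramidalize the alkene carbons. It reasoned that the orbital interaction between the partners would count as well. With an unactivated alkene in mind, it guessed a figure above the encounter complex. The forecaster reasoned that a heteroatom-rich, fairly reactive dipole would give a central transition state.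

Now the calculation, geometry before energy. The saddle point comes with a single imaginary frequency of 351i cm-1. The optimised structure has N3-C1 measuring 2.16 Å at the transition state. The forecast of 2.15 Å for N3-C1 is 0.01 Å shorter than the calculated value and counts as a hit. Turning to the bond at the acyl-bearing nitrogen, the structure has N2-C4 measuring 2.13 Å. The forecast of 2.28 Å for N2-C4 is 0.15 Å longer than the calculated value and counts as a hit. For scale, the finished ring has N3-C1 measuring 1.47 Å at the product end of the path and N2-C4 measuring 1.48 Å.

On to the energy. What follows is electronic energy at ωB97M-V/def2-TZVP on geometries from B3LYP-D3(BJ)/def2-SVP in the gas phase wherever nothing else is named, with each barrier counted from the complex of the two partners. The transition state computed for this step is the endo one. A preliminary figure for the climb is a 5.8 kcal/mol barrier in electronic energy above the separated molecules at B3LYP-D3(BJ)/def2-SVP in the gas phase. The climb from the complex is an 18.0 kcal/mol barrier in electronic energy above the complex of the two partners at ωB97M-V/def2-TZVP//B3LYP-D3(BJ)/def2-SVP in the gas phase. The blind forecast of 20.0 kcal/mol for the barrier in electronic energy above the complex of the two partners at ωB97M-V/def2-TZVP//B3LYP-D3(BJ)/def2-SVP in the gas phase lies 2.0 kcal/mol over the calculated value and counts as a hit. Over the whole step, the calculation has a reaction energy in electronic energy between the minima at the two ends of the path at ωB97M-V/def2-TZVP//B3LYP-D3(BJ)/def2-SVP in the gas phase that comes to -37.0 kcal/mol.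

What does it cost each partner to reach the saddle point? The electronic distortion energy of partner A at B3LYP-D3(BJ)/def2-SVP in the gas phase, 13.5 kcal/mol, is larger than that of partner B, 9.9 kcal/mol. Against that cost stands an electronic interaction energy of -17.7 kcal/mol between the two distorted partners at the transition state at B3LYP-D3(BJ)/def2-SVP in the gas phase. The orbitals to look at are the HOMO of partner B at -6.6 eV at B3LYP-D3(BJ)/def2-SVP and the LUMO of partner A at -2.3 eV at B3LYP-D3(BJ)/def2-SVP. The gap from the HOMO of partner B to the LUMO of partner A at B3LYP-D3(BJ)/def2-SVP, 4.3 eV, is smaller than the gap from the HOMO of partner A to the LUMO of partner B at B3LYP-D3(BJ)/def2-SVP, 7.7 eV.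

Next, charge and bonds at the saddle point. Charges are IAO charges and bond orders are Wiberg bond orders in the IAO basis, at B3LYP-D3(BJ)/def2-SVP. On the charge side, partner B has given up 0.12 e of charge at the transition state, and partner A has taken up 0.12 e of charge at the transition state. The two new bonds show a bond order of 0.38 for N3-C1 at the transition state and a bond order of 0.34 for N2-C4. The three bonds inside the partners show a bond order of 1.31 for N3-N9, a bond order of 1.46 for C1-C4 and a bond order of 1.18 for N9-N2. Along the path N3-C1 and N2-C4 change together, and the saddle point has a synchronicity of 0.96 at the transition state. N3-C1 has covered 39% of the way to its product bond order at the transition state, and N2-C4 has covered 36% of the way to its product bond order. On average the two forming bonds stand at 37% of their change in bond order. As to the place of the saddle point on the path, the blind forecast that the transition state would be central does not hold: the transition state is early.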